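`COC(=O)O[C:8]1=[C:2](C)[C@H:3]2CC[C@@H:1]1[C:6]2=[O:5]`

Bonds to break, both at C6: C3-C6 and C1-C6, in `COC(=O)O[C:8]1=[C:2](C)[C@H:3]2CC[C@@H:1]1[C:6]2=[O:5]>>COC(=O)O[C:8]1=[CH:1]CC[CH:3]=[C:2]1C.[C-:6]#[O+:5]`. As drawn, from left to right, this step is a cheletropic loss of carbon monoxide from a cyclic ketone to a diene.

The reactant is a bridged bicyclic ketone: a six-membered carbon ring runs C8, C2, C3, two methylene carbons, C1, and the carbonyl carbon C6 spans C1 and C3 as a one-atom bridge. C1 and C3 each carry one hydrogen. C2 carries a methyl group, and C8 carries the oxygen of the methyl carbonate group; C8 and C2 share the ring's double bond. Note to self: C6 leaves with O5 as carbon monoxide, drawn with a negative charge on C6 and a positive one on O5, and C6-O5 rises to a triple bond. In the six-membered ring left behind, C8-C1 rises to a double bond, C3-C2 rises to a double bond, and C2-C8 drops to a single bond.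

One level serves throughout, B3LYP-D3(BJ)/def2-SVP, and the energies are electronic; every structure stays as optimised in the gas phase; a solvent model changes the energy alone; each barrier stands above the reactant at its lowest located minimum. For this step a barrier of 36.9 kcal/mol in a conductor-like polarizable continuum model of acetonitrile stands beside one of 37.9 kcal/mol in the SMD (solvation model based on density) continuum model of acetonitrile, a shift of +1.0 kcal/mol with the change of model. Taking the 453 counted steps of the class together, the shift of the barrier has +1.3 kcal/mol as its median and +1.0 kcal/mol to +2.1 kcal/mol as the span of eight in ten; this step, itself counted, lies at the lower edge of that span. As for a further step of this class, its barrier in the conductor-like model of acetonitrile plus 1.3 kcal/mol stands for the one in the SMD model of acetonitrile, plus or minus 0.8 kcal/mol, the farthest that the span runs from its median; the margin speaks of the shift alone and leaves open whether either model is right; with 0.8 kcal/mol of margin on 1.3 kcal/mol, eight cases of ten share the sign of the shift, while its size runs from +1.0 kcal/mol to +2.1 kcal/mol. This step's barrier by the rule is 36.9 kcal/mol plus 1.3 kcal/mol, which is 38.2 kcal/mol, beside 37.9 kcal/mol computed in the SMD model of acetonitrile, and that leaves 0.3 kcal/mol, inside the margin; had nothing been added, 1.0 kcal/mol would lie between the two.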